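Which bonds have to be made and broken in `C/[N:6]=[CH:9]/[CH-:2][N+:1]#[C:4]c1ccncc1>>C[n:6]1[cH:9][cH:2][n:1][c:4]1-c1ccncc1`?

The step drawn here, read from left to right, is a ring closure of a C-imidoyl nitrile ylide to an imidazole.

C4-N6 is the one new bond, and it closes the ring between the nitrile carbon and the imine nitrogen. The drawing has no bond that is lost.

What is the reactant? It is an open chain. N6 is double-bonded to C9, C9 is singly bonded to C2, C2 is singly bonded to N1, and N1 is triple-bonded to C4. C2 bears a formal negative charge and N1 a formal positive charge.

What is the product? It is a neutral imidazole, a five-membered ring of three carbons and two nitrogens. With that ring drawn in alternating single and double bonds, C9-N6 drops to a single bond and C2-C9 rises to a double bond. C4-N1, triple in the reactant, is a double bond in the ring.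

What sits at the reacting atoms? C4 carries a pyridine ring, attached through the carbon opposite the pyridine nitrogen. N6 carries a methyl group. N1 has no substituent. C9 and C2 each carry one hydrogen.

The comparison is of electronic energies in the gas phase; the geometries come from B3LYP-D3(BJ)/def2-SVP and stay the same at both levels; a reaction energy is the difference between the reactant and the product, each at its lowest located minimum.

The reaction energy of this step is -58.8 kcal/mol at B3LYP-D3(BJ)/def2-SVP, -66.6 kcal/mol at ωB97M-V/def2-TZVP; that is a shift of -7.8 kcal/mol.

Among the 77 steps counted for this class, the same change of level shifts the reaction energy by -7.2 kcal/mol in the median, by -8.3 kcal/mol to -6.1 kcal/mol in eight of ten; this step, one of those counted, lies inside that span.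

For a further step of this class, take 7.2 kcal/mol off its reaction energy at B3LYP-D3(BJ)/def2-SVP to estimate the one at ωB97M-V/def2-TZVP, allowing 1.1 kcal/mol, as far as that span reaches from the median; the margin is on the shift between the two levels alone, not on how accurate either level is.

Applied to this step, the rule turns -58.8 kcal/mol into -66.0 kcal/mol (less 7.2 kcal/mol); the calculation at ωB97M-V/def2-TZVP has -66.6 kcal/mol; the two values lie 0.6 kcal/mol apart, inside the margin; taken over unchanged, the value at B3LYP-D3(BJ)/def2-SVP would lie 7.8 kcal/mol from the one at ωB97M-V/def2-TZVP.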